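In `C1CC1[N+:7](=[CH2:4])[O-:6].C[C:1](C)=[N:5]CC#N>>C[C:1]1(C)[O:6][N:7](C2CC2)[CH2:4][N:5]1CC#N` you have two bonds to make, C4-N5 and O6-C1. Look at where they land. C4 is the methylene carbon of `[CH2:4]=[N+:7]([O-:6])C1CC1`, O6 is its oxygen, and N7, which stands between them, carries the cyclopropyl ring and the positive charge. In `C[C:1](C)=[N:5]CC#N`, C1 bears two methyl groups and N5 bears the cyanomethyl group. Which bonds break? None as drawn: C4-N7 drops to a single bond, and so does N5-C1. C1, O6, N7, C4 and N5 then make up the ring of five atoms in `CC1(C)ON(C2CC2)CN1CC#N`. The step drawn here, read from left to right, is a 1,3-dipolar cycloaddition of a nitrone to an imine.

So how high is the barrier of this step? And when someone hands you one number for it, what kind of energy is that number, and where does its count begin? One saddle point carries several correct answers, and you are going to walk through them in turn.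

The level is ωB97M-V/def2-TZVP//B3LYP-D3(BJ)/def2-SVP in the gas phase, the energies are given in electronic energy and a barrier is counted from the separated molecules, unless something else is named. The transition state computed for this step is the exo one. Start with the bare electronic energy, where the calculation places the saddle point at a barrier of 16.0 kcal/mol above the separated molecules, in electronic energy at ωB97M-V/def2-TZVP//B3LYP-D3(BJ)/def2-SVP in the gas phase. Keep the separated molecules as your zero for the moment and change only the kind of energy.

What does zero-point energy do? You now stand at a barrier of 17.9 kcal/mol above the separated molecules, in electronic energy with zero-point energy at ωB97M-V/def2-TZVP//B3LYP-D3(BJ)/def2-SVP in the gas phase. And enthalpy? That step of the walk brings you to a barrier of 17.1 kcal/mol above the separated molecules, in enthalpy at ωB97M-V/def2-TZVP//B3LYP-D3(BJ)/def2-SVP in the gas phase. Free energy comes next, and here you meet a barrier of 31.5 kcal/mol above the separated molecules, in free energy (harmonic, 1 atm) at ωB97M-V/def2-TZVP//B3LYP-D3(BJ)/def2-SVP in the gas phase. How do the low modes enter? Their treatment gives a barrier of 32.0 kcal/mol above the separated molecules, in free energy (low modes after Grimme, 1 atm) at ωB97M-V/def2-TZVP//B3LYP-D3(BJ)/def2-SVP in the gas phase.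

One choice remains within free energy. A standard state is the reference concentration to which a free energy refers; for a dissolved species it is set as a fixed molarity and not as a gas pressure. Make that change and you find a barrier of 29.6 kcal/mol above the separated molecules, in free energy (harmonic, 1 M) at ωB97M-V/def2-TZVP//B3LYP-D3(BJ)/def2-SVP in the gas phase. With the low modes treated as before, the calculation has a barrier of 30.1 kcal/mol above the separated molecules, in free energy (low modes after Grimme, 1 M) at ωB97M-V/def2-TZVP//B3LYP-D3(BJ)/def2-SVP in the gas phase.

Now, from where do you count? Until this point you have counted from the separated molecules. The two partners also form a complex, and that complex is the minimum at the reactant end of the path. Take it as your zero and you get a barrier of 20.5 kcal/mol above the complex of the two partners, in electronic energy at ωB97M-V/def2-TZVP//B3LYP-D3(BJ)/def2-SVP in the gas phase. The same move in free energy gives a barrier of 24.4 kcal/mol above the complex of the two partners, in free energy (harmonic, 1 M) at ωB97M-V/def2-TZVP//B3LYP-D3(BJ)/def2-SVP in the gas phase. How far apart do the two zeros lie? Counted from the complex of the two partners the barrier in electronic energy at B3LYP-D3(BJ)/def2-SVP in the gas phase is 7.0 kcal/mol higher than counted from the separated molecules. The depth of the complex is no sharp number here: in a double-zeta basis close partners borrow each other's basis functions, and that lowers both the complex and the transition state by a few kcal/mol against the separated molecules.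

Where does the step lead? The path ends on a reaction energy of -17.9 kcal/mol between the minima at the two ends of the path, in electronic energy at ωB97M-V/def2-TZVP//B3LYP-D3(BJ)/def2-SVP in the gas phase. The step also has a reaction energy of -12.8 kcal/mol between the minima at the two ends of the path, in electronic energy at B3LYP-D3(BJ)/def2-SVP in the gas phase.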